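The forecaster began with the drawing `CC(C)/[CH:3]=[S+:4]/[O-:6].c1coc([C:2]#[CH:5])n1>>CC(C)[C@@H:3]1[S:4][O:6][CH:5]=[C:2]1c1ncco1`. The forecaster thought at once of a carbon-sulfur-oxygen unit adding across a triple bond.

As drawn, from left to right, this step is a 1,3-dipolar cycloaddition of a sulfine (a thiocarbonyl oxide) to an alkyne.

What do the structures themselves show? Partner A is `CC(C)/[CH:3]=[S+:4]/[O-:6]`, which bears C3, S4 and O6, and partner B is `[CH:5]#[C:2]c1ncco1`, which bears C2 and C5. In partner A, S4 stands between C3 and O6, and C3 carries a hydrogen and the isopropyl group. In partner B, the triple bond runs from C2, which carries the oxazole ring, to C5, which carries a hydrogen. Two bonds form, C3-C2 and O6-C5. They close a five-membered ring that runs C3, S4, O6, C5, C2 and back to C3, with a double bond drawn between C2 and C5.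

What height should the barrier have? The forecaster reasoned that an alkyne would be a poorer partner than an alkene because its pi system would be tighter. The sulfine was expected to be only moderately stabilised, and that too should keep the barrier from being small.

What should the two forming bonds look like at the saddle point? The forecaster reasoned that the oxazole would conjugate with the alkyne and make C2 the electrophilic site, a premise that is probably mistaken, since conjugation with this ring should make the far carbon, C5, the electrophilic one. The carbon end of the sulfine was expected to be the soft terminus that would interact strongly with C2. C3-C2 should then be the shorter forming bond. The oxygen was thought to be a hard, weakly interacting terminus, and O6-C5 should then be the longer one.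

Where on the way should the saddle point lie? Both forming bonds were expected to stay well beyond their final lengths yet within clear bonding contact. The carbon-sulfur bond should be only partly lengthened. The forecaster concluded that the transition state would be central.

Now the energies. What follows is electronic energy at M06-2X/def2-TZVP on geometries from B3LYP-D3(BJ)/def2-SVP in the gas phase wherever nothing else is named, with each barrier counted from the separated molecules. Over the whole step the balance is a reaction energy in electronic energy between the separate, relaxed molecules of the two sides at M06-2X/def2-TZVP//B3LYP-D3(BJ)/def2-SVP in the gas phase that comes to -59.8 kcal/mol.

How high is the climb to the saddle point? Two figures for it come out of the calculation. One is a barrier in electronic energy above the separated molecules at B3LYP-D3(BJ)/def2-SVP in the gas phase that comes to 6.7 kcal/mol. The other is a barrier in electronic energy above the separated molecules at M06-2X/def2-TZVP//B3LYP-D3(BJ)/def2-SVP in the gas phase that comes to 18.9 kcal/mol. The blind forecast of 22.0 kcal/mol for the barrier in electronic energy above the separated molecules at M06-2X/def2-TZVP//B3LYP-D3(BJ)/def2-SVP in the gas phase was 3.1 kcal/mol too high.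

What does the saddle point look like? The optimised structure has C3-C2 measuring 2.41 Å at the transition state. The forecast of 2.20 Å for C3-C2 was 0.21 Å too short. The other new bond appears with O6-C5 measuring 1.98 Å. The forecast of 2.40 Å for O6-C5 was 0.42 Å too long. The path ends with C3-C2 measuring 1.52 Å at the product end of the path and O6-C5 measuring 1.34 Å.

What moves along the reaction coordinate there? The saddle point has a single imaginary frequency of 418i cm-1, and along the path the bonds change in one stage. C3-C2 makes up 39% of the stretching of the two forming bonds in the imaginary mode, and O6-C5 makes up 61% of the stretching of the two forming bonds in the imaginary mode.

What does it cost to bring the two molecules into their saddle-point shapes? The electronic distortion energy of partner A at B3LYP-D3(BJ)/def2-SVP in the gas phase, 10.0 kcal/mol, is smaller than that of partner B, 12.5 kcal/mol. Set against these costs stands an electronic interaction energy of -15.9 kcal/mol between the two distorted partners at the transition state at B3LYP-D3(BJ)/def2-SVP in the gas phase.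

How do the frontier orbitals of the two partners face each other? Partner A has the HOMO of partner A at -6.7 eV at B3LYP-D3(BJ)/def2-SVP and the LUMO of partner A at -1.9 eV at B3LYP-D3(BJ)/def2-SVP. Partner B has the HOMO of partner B at -6.8 eV at B3LYP-D3(BJ)/def2-SVP and the LUMO of partner B at -1.3 eV at B3LYP-D3(BJ)/def2-SVP. The gap from the HOMO of partner A to the LUMO of partner B at B3LYP-D3(BJ)/def2-SVP, 5.3 eV, is larger than the gap from the HOMO of partner B to the LUMO of partner A at B3LYP-D3(BJ)/def2-SVP, 4.9 eV.

Which way has charge moved on the way up? By bond order is meant the Wiberg bond order in the IAO basis, by charge the IAO charge, at B3LYP-D3(BJ)/def2-SVP. Partner A has given up 0.07 e of charge at the transition state, and partner B has taken up 0.07 e of charge at the transition state. At one end of the alkyne, the path runs from C2 with a charge of -0.06 e at the reactant end of the path to C2 with a charge of -0.15 e at the transition state. At the oxygen of the sulfine, it runs from O6 with a charge of -0.81 e at the reactant end of the path to O6 with a charge of -0.67 e at the transition state.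

How far have the bonds come at the saddle point? The two new contacts show a C3-C2 bond order of 0.27 and an O6-C5 bond order of 0.38. The bonds present from the start show a C3-S4 bond order of 1.41, a C2-C5 bond order of 2.38 and an S4-O6 bond order of 1.12. C3-C2 has made 27% of its change in bond order, and O6-C5 has made 32% of its change in bond order. The two forming bonds have made 30% of their change in bond order on average. The blind forecast that the transition state would be central does not hold: the saddle point is early.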